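Which bonds have to be made and broken in `CC(=O)OC[C:6]1=[C:5](C)[N:3](C)[C:1](=[O:10])[C:8]1=[O:4]>>CC(=O)OC[C:6](/[C:5](C)=[N:3]/C)=[C:8]=[O:4].[C-:1]#[O+:10]`? As drawn, from left to right, this step is a loss of carbon monoxide from a pyrrole-2,3-dione to an imidoylketene. On the left you have one molecule, `CC(=O)OC[C:6]1=[C:5](C)[N:3](C)[C:1](=[O:10])[C:8]1=[O:4]`, built on a five-membered ring. What sits on that ring? N3 and C5 each carry a methyl group, C6 carries an acetoxymethyl group, and C5 and C6 share a double bond. C1 and C8 are neighbouring carbonyl carbons, C1 with O10 and C8 with O4, and C1 stands between N3 and C8. Now the cuts: N3-C1 breaks and C1-C8 breaks, and you will find no new bond between atoms that stood apart. Where does C1 go? It leaves with O10 as carbon monoxide, `[C-:1]#[O+:10]`, drawn with a triple bond, a negative formal charge on C1 and a positive one on O10. What remains is the open chain `C/[N:3]=[C:5](\C)[C:6](=[C:8]=[O:4])COC(C)=O`. In it N3-C5 rises to a double bond, C8-C6 rises to a double bond, and C6-C5 drops to a single bond. C8 now has two neighbours, C6 and O4, with a double bond to each. N3 has two neighbours as well, C5 and its methyl group. Electronic energies in the gas phase are used throughout; reaction energies are differences between the separate, relaxed molecules of the two sides; the two levels differ in how the energy is computed, not in the structures: the geometries are those of B3LYP-D3(BJ)/def2-SVP. From B3LYP/def2-SVP to B3LYP-D3(BJ)/def2-SVP this step's reaction energy goes from 40.1 kcal/mol to 44.0 kcal/mol: a shift of +3.9 kcal/mol. Over 226 counted steps of this class, shifts run from +3.4 kcal/mol to +4.2 kcal/mol in eight cases of ten, with a median of +3.9 kcal/mol; this step is among those counted and lies inside that span. As to a further step of the class, add 3.9 kcal/mol to its reaction energy at B3LYP/def2-SVP to estimate the one at B3LYP-D3(BJ)/def2-SVP; 0.5 kcal/mol is the margin, that span's farthest reach from its median; the margin is on the shift between the two levels alone, not on how accurate either level is. On this step 40.1 kcal/mol plus 3.9 kcal/mol gives 44.0 kcal/mol, which is the value computed at B3LYP-D3(BJ)/def2-SVP to the tenth. With the geometries unchanged, a better level, ωB97M-V/def2-TZVP, gives this step a reaction energy of +33.5 kcal/mol.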